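We start with what the forecaster could see, and what it could not. It had the two structures, the bonds that change, the level and the medium, and it had no number from the calculation. Let us put the same structures on the board: `Fc1ccc(-c2ccc[c:6]([N+:4]#[C-:7])c2)cc1>>Fc1ccc(-c2ccc[c:6]([C:7]#[N:4])c2)cc1`.

As drawn, from left to right, this step is a rearrangement of an isocyanide to a nitrile.

Reading the left side, we find C6 in a benzene ring, joined to N4, and N4 joined to the terminal atom C7. N4 carries the formal plus charge, C7 carries the formal minus charge, and a triple bond links the two. On the right side C6 is joined to C7, and C7 is triple-bonded to N4. That means C6-N4 breaks and C6-C7 forms, while a triple bond is drawn on both sides. A fluorophenyl group stands on the same ring, meta to C6, with its fluorine para to the bond between the rings. Both sides hold the same atoms, with nothing arriving and nothing leaving.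

From these structures the forecaster pictured C6 bridging N4 and C7 in a cyclic arrangement, with the aryl group sliding sideways across the isocyanide unit. The forecaster reasoned that the barrier would depend mainly on the cost of bending the linear aryl-nitrogen-carbon unit and stretching C6-N4, with C6-C7 only partly made. The forecaster judged the fluorophenyl group to be electronically close to neutral here, and it expected the barrier of a parent aryl isocyanide. It guessed a distance for each of the two changing bonds, and it expected the two to be comparably partial. It concluded that the transition state should be central because both distances would be partial to a comparable degree.

Now the calculation. The level is ωB97X-D/def2-TZVP//B3LYP-D3(BJ)/def2-SVP in the gas phase and the energies are given in enthalpy, unless something else is named; a barrier is counted from the minimum at the reactant end of the path.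

What does the path look like? The path runs in one stage.

How high is the top? The climb comes out as a barrier of 37.1 kcal/mol in enthalpy above the minimum at the reactant end of the path at ωB97X-D/def2-TZVP//B3LYP-D3(BJ)/def2-SVP in the gas phase. The blind forecast of 37.0 kcal/mol for the barrier in enthalpy above the minimum at the reactant end of the path at ωB97X-D/def2-TZVP//B3LYP-D3(BJ)/def2-SVP in the gas phase was 0.1 kcal/mol too low, which counts as a hit.

For the step as a whole the calculation has a reaction energy in enthalpy between the minima at the two ends of the path at ωB97X-D/def2-TZVP//B3LYP-D3(BJ)/def2-SVP in the gas phase that comes to -20.0 kcal/mol.

Now we walk along the two bonds in turn, beginning with the new one. The bond from the ring carbon to the terminal carbon shows a C6-C7 distance of 1.64 Å at the transition state. The forecast of 1.85 Å for C6-C7 was 0.21 Å too long. The same bond ends the path with a C6-C7 distance of 1.44 Å at the product end of the path.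

For the bond from the ring carbon to the nitrogen we write a C6-N4 distance of 1.38 Å at the reactant end of the path and a C6-N4 distance of 1.78 Å at the transition state. The forecast of 1.80 Å for C6-N4 was 0.02 Å too long, which counts as a hit.

What motion carries the system across the top? The computed structure there has a single imaginary frequency of 394i cm-1. Of the stretching of the two forming and breaking bonds in the imaginary mode, C6-N4 makes up 80%.

Next we want a measure of bonding beyond the lengths, and of where the electrons sit. Bond orders are Wiberg bond orders in the IAO basis and charges are IAO charges, at B3LYP-D3(BJ)/def2-SVP.

Charges go on the board atom by atom. The ring carbon appears as C6 with a charge of 0.09 e at the reactant end of the path and C6 with a charge of 0.10 e at the transition state. For the nitrogen we write N4 with a charge of -0.10 e at the reactant end of the path and N4 with a charge of -0.17 e at the transition state. The terminal carbon appears as C7 with a charge of -0.07 e at the reactant end of the path and C7 with a charge of -0.07 e at the transition state.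

How far have the two bonds come? The calculation assigns a bond order of 0.68 for C6-C7 and a bond order of 0.45 for C6-N4. C6-C7 stands at 62% of its change in bond order, and C6-N4 stands at 59% of its change in bond order. On average the two forming and breaking bonds stand at 60% of their change in bond order, with a synchronicity of 0.98 at the transition state.

On the question of position, the blind forecast that the transition state would be central does not hold: the saddle point is late.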